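In `N#C/[CH:8]=[CH:3]/[CH:4]=[CH2:1].CC1(C)CC(C)(C)[C:5]1=[S:7]>>CC1(C)CC(C)(C)[C:5]12[C@H:8](C#N)[CH:3]=[CH:4][CH2:1][S:7]2`, a cyano group stands on C8, and two ring carbons that each bear two methyl groups flank C5. As drawn, from left to right, this step is a hetero-Diels-Alder reaction of a diene with a thiocarbonyl compound. One molecule is an open chain of four carbons, with the cyano-bearing carbon C8 at one end and the methylene carbon C1 at the other; its double bonds are C8-C3 and C4-C1, and C3-C4 is the single bond between them. The other molecule is a four-membered carbon ring whose atom C5 is double-bonded to the terminal sulfur S7; the fourth ring carbon is a methylene group. Two bonds form: C8-C5 joins the cyano-bearing end of the chain to the thiocarbonyl carbon, and C1-S7 joins the methylene end to sulfur. C8-C3 drops to a single bond, C4-C1 drops to a single bond, and C5-S7 drops to a single bond, and C3-C4 rises to a double bond. The product holds a new six-membered ring of C5, C8, C3, C4, C1 and S7, which shares C5 with the four-membered ring at a spiro centre. C5 now bears S7, C8 and the two methyl-bearing carbons. C8 bears the cyano group and one hydrogen, and it is drawn as a stereocentre of defined configuration. C1 is a methylene group bonded to S7. The two barriers are taken from the separated molecules; one level serves throughout, B3LYP-D3(BJ)/def2-SVP in the gas phase, for geometries and harmonic frequencies too; in this class two molecules meet at the saddle point. The energy that vibrations keep at absolute zero, the zero-point energy, differs between starting point and saddle point: that difference is added to the electronic barrier. +1.8 kcal/mol: that is the correction of this step, whose barrier is 12.8 kcal/mol in electronic energy and 14.6 kcal/mol with zero-point energy. The median of the corrections over 148 counted steps of this class is +1.4 kcal/mol; between +0.9 kcal/mol and +1.8 kcal/mol lie four of five; the step told here lies at the upper end of that range. Adding 1.4 kcal/mol to the electronic barrier of each of these steps gave the one with zero-point energy to within 0.5 kcal/mol in at least four cases in five: the margin to keep. On this step the rule predicts 14.2 kcal/mol, the calculation finds 14.6 kcal/mol, 0.4 kcal/mol away, inside the margin. On the same geometries the more reliable ωB97M-V/def2-TZVP gives this step an electronic barrier of 19.8 kcal/mol.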